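Note to self on this step: `O=C1CC[N+:1](=[CH2:9])[N-:5]1.CC[C:2](C)=[CH2:4]>>CC[C@@:2]1(C)[N:5]2C(=O)CC[N:1]2[CH2:9][CH2:4]1`.

The forecaster thought that C9 would be the electrophilic end of the dipole and that N5 would be the nucleophilic end. The step drawn here, read from left to right, is a 1,3-dipolar cycloaddition of an azomethine imine to an alkene. Partner A is `[CH2:9]=[N+:1]1CCC(=O)[N-:5]1`, which bears N1, N5 and C9, and partner B is `[CH2:4]=[C:2](C)CC`, which bears C2 and C4.

First, the drawing. Partner A is built on a five-membered ring that holds a carbonyl group. In that ring N1 and N5 are neighbours, and the carbonyl carbon is bonded to N5. N1 carries the formal positive charge and a double bond to the methylene end C9, while N5 carries the formal negative charge. In partner B, C2 bears a methyl and an ethyl group and is doubly bonded to C4, a methylene end with two hydrogens. Two bonds form: C9-C4 and N5-C2. C9-N1 drops to a single bond, and C4-C2 drops to a single bond. The product is two five-membered rings sharing a nitrogen-nitrogen bond, and it has no formal charges. C2 ends up as a ring carbon bearing methyl, ethyl, N5 and C4.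

Now the forecast. The forecaster expected C9-C4 to be the shorter of the two forming bonds at the transition state, because the iminium carbon and the bare methylene carbon should be accessible and electronically matched. It reasoned that N5-C2 would stay quite long, since C2 would be burdened by its methyl and ethyl groups and the amide nitrogen would be a weaker partner. The forecaster judged that an alkene with no activating group would still have a barrier to climb against a stabilized cyclic dipole. The forecaster concluded that the transition state would be central, because C9-C4 would have come a good way and N5-C2 would not.

What about the top of the path? The saddle point is the exo one. It has a single imaginary frequency of 356i cm-1, and the path runs in one stage. Of the stretching of the two forming bonds in the imaginary mode, C9-C4 makes up 77%.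

How far apart are the reacting ends up there? Take the new carbon-carbon bond. As a yardstick there is C9-C4 measuring 1.53 Å at the product end of the path. The saddle point shows C9-C4 measuring 2.12 Å at the transition state. The forecast of 2.15 Å for C9-C4 is 0.03 Å longer than the calculated value and counts as a hit. Now the new nitrogen-carbon bond, with its yardstick of N5-C2 measuring 1.47 Å at the product end of the path. Against that stands N5-C2 measuring 2.41 Å at the transition state. On that distance, the forecast of 2.50 Å for N5-C2 is 0.09 Å longer than the calculated value and counts as a hit.

Bond orders next. By bond order is meant the Wiberg bond order in the IAO basis, by charge the IAO charge, at B3LYP-D3(BJ)/def2-SVP. The saddle point has a C9-C4 bond order of 0.43 at the transition state, beside an N5-C2 bond order of 0.22. The two bonds drawn double in the reactants show a C9-N1 bond order of 1.36 and a C4-C2 bond order of 1.49. C9-C4 has made 42% of its change in bond order, and N5-C2 has made 24% of its change in bond order. On average the two forming bonds stand at 33% of their change in bond order. As for the overall look of the transition state, the blind forecast that the transition state would be central does not hold: this is an early transition state.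

Where does the electron density go? Partner A has taken up 0.07 e of charge at the transition state, and partner B has given up 0.07 e of charge at the transition state. On the frontier orbitals of the separate partners, the gap from the HOMO of partner B to the LUMO of partner A at B3LYP-D3(BJ)/def2-SVP, 5.0 eV, is smaller than the gap from the HOMO of partner A to the LUMO of partner B at B3LYP-D3(BJ)/def2-SVP, 6.7 eV.

Then the energies. Unless something else is named, an energy here is an electronic energy at ωB97M-V/def2-TZVP on geometries from B3LYP-D3(BJ)/def2-SVP in the gas phase and a barrier is counted from the separated molecules. How much does it cost to bend each partner? Partner A needs 13.8 kcal/mol of electronic energy to distort partner A into its transition-state shape at B3LYP-D3(BJ)/def2-SVP in the gas phase. Partner B needs 9.3 kcal/mol of electronic energy to distort partner B into its transition-state shape at B3LYP-D3(BJ)/def2-SVP in the gas phase. Once the two bent partners face each other, there is an electronic interaction energy of -20.1 kcal/mol between the two distorted partners at the transition state at B3LYP-D3(BJ)/def2-SVP in the gas phase.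

Next, the continuum media. Going from the gas phase to a conductor-like polarizable continuum model of toluene at B3LYP-D3(BJ)/def2-SVP, in electronic energy, raises the barrier, counted from the separated molecules, by 2.2 kcal/mol. Going from the gas phase to a conductor-like polarizable continuum model of acetonitrile at B3LYP-D3(BJ)/def2-SVP, in electronic energy, raises the barrier, counted from the separated molecules, by 4.1 kcal/mol.

What comes back once both new bonds are in place? The step has a reaction energy that comes to -47.0 kcal/mol in electronic energy between the separate, relaxed molecules of the two sides at ωB97M-V/def2-TZVP//B3LYP-D3(BJ)/def2-SVP in the gas phase.

And how high is the climb? Level after level on the same structures (the saddle point and the minima on both sides, from B3LYP-D3(BJ)/def2-SVP), the barrier in electronic energy above the separated molecules in the gas phase reads 3.1 kcal/mol at B3LYP-D3(BJ)/def2-SVP, 8.2 kcal/mol at B3LYP-D3(BJ)/def2-TZVP, 5.0 kcal/mol at M06-2X/6-31G(d), 7.2 kcal/mol at ωB97X-D/6-311+G(d,p) and 8.8 kcal/mol at ωB97M-V/def2-TZVP. The blind forecast of 18.0 kcal/mol for the barrier in electronic energy above the separated molecules at ωB97M-V/def2-TZVP//B3LYP-D3(BJ)/def2-SVP in the gas phase lies 9.2 kcal/mol over the calculated value.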